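Groups on the reacting atoms, from the drawing. In `NO[CH:3]=[CH2:4]` the alkene carbon C3 carries one hydrogen and an oxygen, and that oxygen carries an amino group; its neighbour C4 is a bare methylene end. In `C[O:5][CH3:8]`, dimethyl ether, O5 is bonded to two methyl groups, and one of them is C8, the methyl that reacts. The step as drawn: `C[O:5][CH3:8].NO[CH:3]=[CH2:4]>>C[O:5][CH:3](ON)[CH2:4][CH3:8]`.

This step is classed by the bonds that change in it: a carbon-carbon bond forms, a carbon-oxygen bond forms, a carbon-oxygen bond breaks and a carbon-carbon double bond becomes a single bond; the other members are steps that start from two molecules, taken from a public data set and computed anew, that share this pattern. The sorting looks at the changing bonds and at which of them share an atom, at nothing beyond in the molecules; the members hold up to 10 non-hydrogen atoms.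

The ether is split at one of its carbon-oxygen bonds: C8-O5 breaks, and the two ends of that bond add across the alkene. The methyl carbon C8 bonds to the methylene end, where C8-C4 forms. O5 bonds to the oxygen-bearing carbon, where O5-C3 forms. C3-C4 drops to a single bond. At the saddle point the reacting atoms C3, C4, C8 and O5 form a ring of four atoms. New in `[CH3:8][CH2:4][CH:3]([O:5]C)ON`: C3 now bears two oxygens, O5 of a new methoxy group among them, and C4 now bears the methyl carbon C8, giving an ethyl group on C3.

Counted from the separated molecules: electronic energies, gas phase, geometries from B3LYP-D3(BJ)/def2-SVP throughout. This step's barrier reads 81.5 kcal/mol at B3LYP/def2-SVP and 76.0 kcal/mol at B3LYP-D3(BJ)/def2-SVP, a move by -5.5 kcal/mol. In its class, 179 steps computed alike, the same change comes to -6.4 kcal/mol in the median and to between -8.1 kcal/mol and -5.2 kcal/mol in eight of ten: this step lies inside that span. What carries over to a next step computed alike is the barrier at B3LYP/def2-SVP plus the class's median, with an allowance of 1.7 kcal/mol, as an estimate of the barrier at B3LYP-D3(BJ)/def2-SVP: eight of ten or more of the counted steps lay inside. Left as it stands, this step's 81.5 kcal/mol at B3LYP/def2-SVP lies 5.5 kcal/mol from its barrier at B3LYP-D3(BJ)/def2-SVP; the class's median added gives a sum of 75.1 kcal/mol, 0.9 kcal/mol away: within the allowance. This step is itself among the 179 steps counted.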